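I begin where the forecaster began. It saw the structures, the bonds that change, the level and the medium. It saw no number from the calculation. So I read the drawing first, as it did.

The reaction as drawn is `c1c[n:1]ccc1C1CCC1.[CH2:6]1[O:4][O:7]1>>c1c[n+:1]([O-:4])ccc1C1CCC1.[CH2:6]=[O:7]`. As drawn, from left to right, this step is an oxidation of a pyridine at nitrogen to its N-oxide by a dioxirane. Partner A is `c1cc(C2CCC2)cc[n:1]1`, which bears N1, and partner B is `[CH2:6]1[O:4][O:7]1`, which bears O4, C6 and O7.

I go through the atoms. N1 is the ring nitrogen of a six-membered aromatic ring. A cyclobutyl group stands on the ring carbon across from N1. Partner B is a three-membered ring made of C6, O4 and O7. N1-O4 forms. O4-O7 breaks. O4-C6 breaks. O7-C6 rises to a double bond. That leaves O4 on N1, with a plus charge on N1 and a minus charge on O4. C6 and O7 leave as a separate small molecule. I am sure of that much, because the drawing shows it.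

Now the forecast. The forecaster pictured the lone pair on N1 attacking O4 along the axis of the peroxide bond. It reasoned that a weak oxygen-oxygen bond would be traded for a strong carbonyl bond. The forecaster judged the step strongly downhill on those terms. It argued that the smallest dioxirane would be very reactive, with no alkyl groups to shield O4. The forecaster thought pyridine a moderately good nucleophile at nitrogen. It expected a barrier above that of a tertiary amine and below that of a simple alkene. A step that far downhill should have an early transition state, the forecaster concluded. It expected N1-O4 to stay well above a normal single bond at the saddle point. It expected O4-O7 to be stretched only moderately.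

Now the calculation. I take the energies one at a time. Here the level is ωB97M-V/def2-TZVP//B3LYP-D3(BJ)/def2-SVP in the gas phase, energies are told in electronic energy with zero-point energy and a barrier is measured from the separated molecules, save where something else is named. For the whole step the calculation has a reaction energy of -28.2 kcal/mol at ωB97M-V/def2-TZVP//B3LYP-D3(BJ)/def2-SVP in the gas phase, in electronic energy with zero-point energy, between the separate, relaxed molecules of the two sides.

What does reaching the saddle point cost each partner? The electronic distortion energy of partner A at B3LYP-D3(BJ)/def2-SVP in the gas phase, 1.6 kcal/mol, is smaller than that of partner B, 32.8 kcal/mol. I set the attraction between them beside those two costs. The 1.6 kcal/mol of electronic energy to distort partner A, the 32.8 kcal/mol of electronic energy to distort partner B and the electronic interaction energy of -25.3 kcal/mol between them add up to the barrier of 9.1 kcal/mol in electronic energy above the separated molecules at B3LYP-D3(BJ)/def2-SVP in the gas phase.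

One barrier remains. The calculation gives a barrier of 19.6 kcal/mol at ωB97M-V/def2-TZVP//B3LYP-D3(BJ)/def2-SVP in the gas phase, in electronic energy with zero-point energy, above the separated molecules. The blind forecast of 13.0 kcal/mol for the barrier in electronic energy with zero-point energy above the separated molecules at ωB97M-V/def2-TZVP//B3LYP-D3(BJ)/def2-SVP in the gas phase came out 6.6 kcal/mol too low.

Next I go to the saddle point itself. The optimised structure has a single imaginary frequency of 443i cm-1. I check the peroxide bond now. The path has O4-O7 at 1.49 Å at the reactant end of the path, and then O4-O7 at 1.94 Å at the transition state. The forecast of 1.88 Å for O4-O7 came out 0.06 Å too short, which counts as a hit.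

The new bond is my next stop. The path ends with N1-O4 at 1.28 Å at the product end of the path, and the saddle point has N1-O4 at 1.78 Å at the transition state. The forecast of 2.05 Å for N1-O4 came out 0.27 Å too long.

One bond of the ring is left. The path has O4-C6 at 1.38 Å at the reactant end of the path, and then O4-C6 at 1.45 Å at the transition state.

Lengths alone will not do, so I move to electron counts. By bond order is meant the Wiberg bond order in the IAO basis, by charge the IAO charge, at B3LYP-D3(BJ)/def2-SVP. How far has each bond come? I take them one by one. N1-O4 stands at 41% of its change in bond order at the transition state. O4-O7 stands at 56% of its change in bond order. O4-C6 stands at 14% of its change in bond order. As for the two bonds that break, along the path O4-O7 changes before O4-C6. The three forming and breaking bonds have made 37% of their change in bond order on average at the transition state. The blind forecast that the transition state would be early holds: the saddle point is early.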